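In the drawing, `CC(C)=[C:9]1[O:2][C:4](=O)[C@H:1]1c1ccoc1>>CC(C)=[C:9]=[O:2].O=[C:4]=[CH:1]c1ccoc1`, the left-hand molecule is a four-membered lactone that carries a double bond pointing out of the ring. Going round the ring, C1 is bonded to C4, C4 to O2, O2 to C9, and C9 back to C1. C1 carries one hydrogen and a furan ring, attached through a furan carbon that is not bonded to the furan oxygen, and it is the stereocentre of the molecule. C4 is the carbonyl carbon of the lactone, with its own oxygen outside the ring. C9 is bonded to the ring oxygen O2, and its double bond leads to a carbon bearing two methyl groups. The right-hand side shows two separate molecules, both ketenes. The ring opens at two opposite sides: C1-C9 breaks and C4-O2 breaks. C1-C4 rises to a double bond, which gives C4 two double bonds, one to C1 and one to its carbonyl oxygen, and leaves C1 with the hydrogen and the furan ring and with no stereocentre. O2-C9 rises to a double bond, which gives C9 two double bonds, one to O2 and one to the carbon with the two methyl groups.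

A card (a summary in numbers, counted over reactions of one class) of this reaction's class rests on 54 reactions that we have computed ourselves; each is, as drawn, a [2+2] cycloreversion of a 4-alkylidene beta-lactone to two ketenes; all of them start from a beta-lactone with no group at position 3 and an exocyclic double bond at position 4 whose outer carbon bears either one group or methyl and a second group, a 4-isopropylidene beta-lactone with one group at position 3, or a 4-methylene beta-lactone with methyl and a second group at position 3. All energies here are electronic, at ωB97M-V/def2-TZVP//B3LYP-D3(BJ)/def2-SVP in the gas phase, and a barrier is measured from the minimum at the reactant end of the path. The card's barriers: median 49.7 kcal/mol; eight in ten from 45.1 kcal/mol to 54.1 kcal/mol. How far the median of the others carries as an estimate, the members show: left out in turn and given it, they are missed by 2.6 kcal/mol on the mean; for 52% of them it lies within two kcal/mol. For this reaction, left out of the count, the card says 49.6 kcal/mol. Computed for this reaction itself, the barrier is 55.8 kcal/mol. Against the card's middle eight tenths this barrier lies over the span's upper end. The estimate came out 6.2 kcal/mol too low, a miss larger than the card's mean error of 2.6 kcal/mol. At the saddle point, the card has C1-C9 between 1.61 Å and 1.77 Å in eight of ten reactions and estimates 1.65 Å; calculated: 1.61 Å; the card has C4-O2 between 2.32 Å and 2.46 Å in eight of ten reactions and estimates 2.41 Å; calculated: 2.47 Å.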